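`CC[C:2]#[N+:6][CH2-:7].c1coc([C:4]#[CH:5])n1`

Notes on this one, for when I come back to it. Two bonds have to be made, C2-C5 and C7-C4, and no bond is drawn as breaking. The step as drawn: `CC[C:2]#[N+:6][CH2-:7].c1coc([C:4]#[CH:5])n1>>CC[C:2]1=[N:6][CH2:7][C:4](c2ncco2)=[CH:5]1`. As drawn, from left to right, this step is a 1,3-dipolar cycloaddition of a nitrile ylide to an alkyne.

Left partner first. C2 carries the ethyl group and is joined to N6, which bears the formal plus charge; N6 is joined in turn to C7, a methylene end with the formal minus charge. That makes a chain of three heavy atoms, C2, N6 and C7, with C2 and C7 at its ends. The right partner is a terminal alkyne: C5 holds the hydrogen, and C4 holds the oxazole ring, attached through the ring carbon between oxygen and nitrogen. C5-C4 is triple here and double in the drawing of the product, and so is C2-N6.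

The labels pair the ends of the chain with the alkyne carbons: C2 goes to the hydrogen-bearing C5, and C7 goes to C4, the carbon with the oxazole ring. In the product the ethyl group is still on C2, the oxazole ring is still on C4, and C5 still has its hydrogen. The product holds a second five-membered ring and carries no formal charges.

Things to settle from here on: the position of the transition state and the height of the barrier. Conventions before any numbers. Here the level is B3LYP-D3(BJ)/def2-SVP in the gas phase, energies are told in electronic energy and a barrier is measured from the complex of the two partners, save where something else is named. By bond order is meant the Wiberg bond order in the IAO basis, by charge the IAO charge.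

Where does the transition state lie? 26% of the stretch of the path in which the bonds change lies before the transition state. How far have the bonds come there? Judged by how far the bond changes have come at the transition state, 17% on average (under 40% early, over 60% late), the transition state is early; the per cent of the stretch says where it lies on the way, which is another measure. Along the path the bonds change in one stage.

Atoms to watch now: C2 and C5, C7 and C4. 25% of the way along the stretch of the path in which the bonds change, the electronic energy at B3LYP-D3(BJ)/def2-SVP in the gas phase lies 5.8 kcal/mol above the complex of the two partners; C2-C5 measures 2.34 Å (bond order 0.23), C7-C4 measures 2.72 Å (0.13).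

How high is the barrier? The climb comes out as a barrier that comes to 5.8 kcal/mol in electronic energy above the complex of the two partners at B3LYP-D3(BJ)/def2-SVP in the gas phase. Beside it stands a barrier that comes to 8.0 kcal/mol in electronic energy above the complex of the two partners at ωB97M-V/def2-TZVP//B3LYP-D3(BJ)/def2-SVP in the gas phase.

Back to the same two pairs, C2 with C5 and C7 with C4. 50% of the way along the stretch of the path in which the bonds change, the electronic energy at B3LYP-D3(BJ)/def2-SVP in the gas phase lies 1.0 kcal/mol below the complex of the two partners; C2-C5 measures 2.04 Å (bond order 0.56), C7-C4 measures 2.39 Å (0.37).

From the point at 50% of that stretch the energy has 94.2 kcal/mol yet to fall to the minimum at the product end of the path. For the step as a whole, the calculation finds a reaction energy that comes to -95.2 kcal/mol in electronic energy between the minima at the two ends of the path at B3LYP-D3(BJ)/def2-SVP in the gas phase.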